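On the board we have `C=C(C)[CH:3]([O:4][CH3:6])[O:11]C>>C=C(C)[CH:3]=[O:4].C[O:11][CH3:6]` as the first reaction and `C[N:7]([CH:9]=O)[CH:10]=O>>C[N:7]=[C:10]=O.O=[CH2:9]` as the second reaction. How close together do the barriers stand for the acetal that comes apart into an aldehyde and an ether and for the diformamide that comes apart into an isocyanate and formaldehyde?

We begin with the acetal and read it from the left. A methylene end is double-bonded to a carbon that also bears a methyl group, and that same carbon holds C3. C3 carries one hydrogen and two oxygens, O4 and O11, and each oxygen carries a methyl group. The methyl group on O4 is labelled C6; the one on O11 has no label. C3 is the acetal carbon, then, with two methoxy groups side by side on it.

Now we walk through what changes. C6 leaves O4 and ends up on O11: C6-O4 breaks and C6-O11 forms. O11-C3 breaks too, and C3-O4 rises to a double bond. We count one bond formed, two broken and one raised in order, and all four run between a carbon and an oxygen. C3, O4, C6 and O11 are the reacting atoms, and at the transition state they form a ring of four atoms.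

What stands on the right that was absent on the left? C3 now heads an aldehyde group, still joined to the carbon with the methylene end and the methyl group, and the hydrogen on C3 stays where it was. Beside it stands a separate small molecule, dimethyl ether, in which O11 holds C6 and its old methyl group. The carbon-carbon double bond comes through as drawn.

Now the diformamide. One nitrogen, N7, carries three groups: a methyl group with no label and two formyl groups. The carbon of one formyl group is C9 and the carbon of the other is C10. Each of these two carbons has a double bond to its own oxygen and one hydrogen; the hydrogen on C10 is named H10, and the one on C9 has no label.

H10 leaves C10 and ends up on C9: C10-H10 breaks and C9-H10 forms. N7-C9 breaks too, and N7-C10 rises to a double bond. Again we count one bond formed, two broken and one raised in order. N7, C9, C10 and H10 are the reacting atoms, and at the transition state they too form a ring of four atoms.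

On the right, C9 has gone off with its oxygen, its own hydrogen and the former H10, and that small molecule is formaldehyde. C10 keeps its oxygen and now sits between that oxygen and N7 with a double bond to each, the isocyanate group, while the methyl group stays on N7.

In each drawing a central atom holds two like arms, something crosses from one arm to the other, and the arm that receives it departs with it. What crosses is a methyl group in the acetal and a single hydrogen in the diformamide. The central atom is a carbon in the acetal and a nitrogen in the diformamide. Neither molecule on the left holds a ring, and no atom on either line carries a formal charge. The acetal has six carbons and two oxygens; the diformamide has three carbons, one nitrogen and two oxygens. The diformamide starts with two carbonyl groups, and the acetal starts with none. The acetal also keeps a carbon-carbon double bond from left to right, and the diformamide has none on either side. Counting off the drawings, the acetal has twelve bonds to hydrogen: two at the methylene end, three on the methyl group beside it, one on C3 and six on the methoxy groups. The diformamide has five: three on the methyl group and one on each formyl carbon.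

Going by the labelled bonds, one or more of the bonds that form or break in the second reaction end at a hydrogen atom, in the first reaction none does; both start from one molecule and end as more than one.

All barriers here stand at ωB97M-V/def2-TZVP on geometries from B3LYP-D3(BJ)/def2-SVP in the gas phase; each barrier is counted from the minimum at the reactant end of the path. Zero-point and thermal terms come from a frequency calculation at B3LYP-D3(BJ)/def2-SVP, at 298.15 K.

For the first reaction, in kcal/mol: 75.7 in electronic energy, 72.7 with zero-point energy, 72.9 as an enthalpy, 72.5 as a free energy (harmonic, 1 atm), 72.6 as a free energy (low modes after Grimme, 1 M).

The second reaction's barrier in kcal/mol: electronic energy 76.1; with zero-point energy 72.1; enthalpy 72.3; free energy (harmonic, 1 atm) 71.4; free energy (low modes after Grimme, 1 M) 71.6.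

A move of the standard state from 1 atm to 1 M changes neither free-energy barrier: one species goes in and one saddle point comes out in each reaction. Apart from the standard state, the last step moves the first reaction's barrier by about +0.1 and the second's by about +0.1 kcal/mol: the low modes' treatment after Grimme.

In electronic energy and in free energy (low modes after Grimme, 1 M) alike the two barriers lie within 1.0 kcal/mol of each other. Step by step, the first reaction's barrier less the second's changes by +1.0 with zero-point energy, by 0.0 on the way to enthalpy, by +0.5 on the way to free energy and by -0.1 kcal/mol in the last step: together +1.4 kcal/mol, from -0.4 kcal/mol in electronic energy to +1.0 kcal/mol in free energy (low modes after Grimme, 1 M); a plus raises the first reaction's barrier against the second's. No other step moves the gap as far as zero-point energy does; that step leads in 81 of every 100 pairs of this kind computed alike in which one step leads at all. With zero-point energy the second reaction's barrier changes by -4.0 and the first reaction's by -3.0 kcal/mol: the lower step, by 1.0 kcal/mol, is the second reaction's.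

C10-H10 is the formyl carbon-hydrogen bond on the side of the diformamide that becomes the isocyanate. In the calculation, the first reaction has twelve modes above 2,500 cm-1 in the reactant and twelve at the saddle point; the second has five and four; in both the first count equals the number of bonds to hydrogen atoms; C10-H10, the one bond to hydrogen that breaks in the second reaction, stands beside one such mode that is missing at its saddle point; the first reaction has no bond to hydrogen that breaks and keeps every such mode. Across the bonds to hydrogen and everything else in our two drawings, of the two zero-point steps the modes above 2,500 cm-1 give +0.5 in the first reaction and -4.4 kcal/mol in the second, 4.9 kcal/mol apart, the lower in the second reaction; all other modes together give -3.5 in the first and +0.4 kcal/mol in the second.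

For our acetal and diformamide, as in 82 of 100 pairs of this kind, the reaction with a hydrogen among the atoms whose bonds form or break has the lower zero-point step. The modes above 2,500 cm-1 are the stretches of the bonds to hydrogen; in the second reaction the hydrogen whose bond breaks has no such stretch at the saddle point, and that stretch's zero-point energy comes off the barrier; all other modes together take back 3.9 kcal/mol of the 4.9 kcal/mol that the modes above 2,500 cm-1 put between the two barriers.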